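Bonds to make and break, read from the drawing: `c1ccc([N-:8][N+:4]#[CH:5])cc1.FC(F)(F)OC[C:6]#[CH:1]>>FC(F)(F)OC[c:6]1[n:8](-c2ccccc2)[n:4][cH:5][cH:1]1`. As drawn, from left to right, this step is a 1,3-dipolar cycloaddition of a nitrile imine to an alkyne.

New on the product side are C5-C1 and N8-C6. C5-C1 joins the two carbons that each carry one hydrogen, one from each partner. N8-C6 joins the nitrogen carrying the phenyl ring to the alkyne carbon carrying the side chain. Nothing breaks outright: every pair of atoms bonded on the left is still bonded on the right.

Now the molecules. On the left, the nitrile imine is a chain of C5, N4 and N8, with a triple bond between C5 and N4. N4 has the formal positive charge, and N8 has the formal negative charge. The other partner is a terminal alkyne: C1 is its end carbon, C1-C6 is the triple bond, and the side chain on C6 is a methylene group whose oxygen carries a trifluoromethyl group.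

On the right stands one neutral molecule, a pyrazole, whose ring has five atoms. Going round it: N8, N4, C5, C1, C6, and back to N8. C5-N4 and C1-C6, both drawn triple on the left, are drawn as ring bonds on the right, and the right side has no formal charge at N4 or N8. The phenyl ring and the side chain stand on neighbouring ring atoms, N8 and C6.

In this class two molecules become one; both reaction energies are differences between the separate, relaxed molecules of the two sides, product side less reactant side; geometries, harmonic frequencies and energies are all computed at B3LYP-D3(BJ)/def2-SVP in the gas phase; free energies are for ideal gases at 298.15 K, each species at 1 atm. A correction of +20.3 kcal/mol leads from this step's reaction energy of -111.0 kcal/mol in electronic energy to -90.7 kcal/mol in free energy. Two molecules end as one, so free motion has turned into vibration: the entropy term alone comes to +15.3 kcal/mol; the remaining +5.0 kcal/mol of the correction comes from zero-point energy and thermal enthalpy. Over all 22,021 computed steps in which two molecules become one, whatever their class, none larger than 28 non-hydrogen atoms, the median of the corrections is +18.1 kcal/mol and four in five fall between +16.1 kcal/mol and +19.7 kcal/mol; for a similar step of a class not counted here: add 18.1 kcal/mol to its electronic reaction energy; margin 2.0 kcal/mol. The margin is too narrow for some kinds of joining, though, whose correction is only about 15 kcal/mol. In this one class 384 steps are counted: median correction +20.0 kcal/mol, four fifths of them between +18.5 kcal/mol and +21.5 kcal/mol; the step told here stands inside that range. The finer rule puts the reaction energy in free energy of a further step of the class at its electronic reaction energy plus 20.0 kcal/mol, margin 1.5 kcal/mol, that range's farthest reach from its median; such a margin covers the correction alone and says nothing of how accurate either reaction energy is. Here the rule by the count of molecules yields -92.9 kcal/mol and the calculation -90.7 kcal/mol: a gap of 2.2 kcal/mol, outside that rule's margin of 2.0 kcal/mol. By the class's median, -111.0 kcal/mol plus 20.0 kcal/mol, the estimate for this step is -91.0 kcal/mol: a gap of 0.3 kcal/mol to the computed -90.7 kcal/mol, inside the class's margin of 1.5 kcal/mol; here the class's rule comes nearer.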